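Which bonds have to be made and broken in `[CH:3]#[N+:1][NH-:6].CC(C)N1C(=O)[CH:5]=[CH:7]C1=O>>CC(C)N1C(=O)[C@@H:5]2[CH:3]=[N:1][NH:6][C@@H:7]2C1=O`, and how high is the barrier of this step?

The step drawn here, read from left to right, is a 1,3-dipolar cycloaddition of a nitrile imine to an alkene.

Two bonds have to be made: C3-C5 and N6-C7 are new, and each joins an atom of one molecule to an atom of the other. No bond is broken outright. C3-N1, a triple bond as drawn, drops to a double bond, and C5-C7 drops to a single bond.

The nitrile imine `[CH:3]#[N+:1][NH-:6]` is a chain of three heavy atoms, C3, N1 and N6. C3 carries one hydrogen and is triply bonded to N1, which bears the formal positive charge. N1 is singly bonded to N6, which carries one hydrogen and the formal negative charge. No other substituent stands on this chain.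

The alkene `CC(C)N1C(=O)[CH:5]=[CH:7]C1=O` is a maleimide, a five-membered ring of one nitrogen, two carbonyl carbons, C5 and C7. An isopropyl group stands on the ring nitrogen. C5 and C7 are doubly bonded to each other, and each bears one hydrogen and one carbonyl carbon. The ring is symmetric as drawn, so the two ways of pairing the ends of the nitrile imine with C5 and C7 give one and the same connectivity.

The product holds a new five-membered ring of C3, N1, N6, C7 and C5, fused to the imide ring along C5-C7. In it C3 bears one hydrogen and a double bond to N1, N6 bears one hydrogen, the formal charges are gone, and C5 and C7 are stereocentres, each with one hydrogen.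

Barriers from the complex of the two partners, in electronic energy, in the gas phase, on geometries optimised at B3LYP-D3(BJ)/def2-SVP. At B3LYP-D3(BJ)/def2-SVP the saddle point lies 3.4 kcal/mol below the separated molecules and above the complex to which they first bind, 8.8 kcal/mol below them: the barriers here count from that complex. One caution: in a basis of this size each partner borrows the other's basis functions once the two are close, which lowers the complex and the transition state by a few kcal/mol against the separated molecules (basis-set superposition). The barrier of this step: 5.4 kcal/mol at B3LYP-D3(BJ)/def2-SVP; 5.8 kcal/mol at B3LYP-D3(BJ)/def2-TZVP; the move, +0.4 kcal/mol. Of its class 285 steps are computed alike: for them that move has a median of +0.7 kcal/mol, and eight of ten lie between +0.1 kcal/mol and +1.5 kcal/mol: this step lies inside that span. In eight of ten or more of these steps the class's median, added to the barrier at B3LYP-D3(BJ)/def2-SVP, gave the barrier at B3LYP-D3(BJ)/def2-TZVP to within 0.8 kcal/mol: on a next step of the class computed alike allow for that much. For this step too the sum came within the allowance: 6.1 kcal/mol, 0.3 kcal/mol from its barrier at B3LYP-D3(BJ)/def2-TZVP; with nothing added the two barriers lie 0.4 kcal/mol apart; this step is itself among the 285 steps counted.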